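`CC(=O)OC[CH2:7][S:5][S@@:6](C)=[O:3]`

Start with the ring of five atoms in which the bonds change, C7, S5, S6, O3 and H7, and keep the reaction as drawn in front of you: `CC(=O)OC[CH2:7][S:5][S@@:6](C)=[O:3]>>CC(=O)OC[CH:7]=[S:5].C[S:6][OH:3]`. As drawn, from left to right, this step is a syn elimination of a thiosulfinate over five centres, giving a thiocarbonyl compound and a sulfenic acid. What do you have on the left? One molecule, the thiosulfinate `CC(=O)OC[CH2:7][S:5][S@@:6](C)=[O:3]`, with S5 bonded to S6, O3 doubly bonded to S6, and H7 on C7. What do you have on the right? Two molecules: one is the thiocarbonyl compound `CC(=O)OC[CH:7]=[S:5]`, the other is the sulfenic acid `C[S:6][OH:3]`, in which O3 carries the former H7. Which bond is new? H7-O3 forms. Which bonds are gone? C7-H7 breaks, and S5-S6 breaks, and with that the molecule is in two parts. C7-S5 rises to a double bond, and S6-O3 drops to a single bond. What else sits at the reacting atoms? C7 bears a second hydrogen, and a methylene group joins it to the oxygen of the acetate ester. S6 bears a methyl group and is a stereocentre as drawn on the left; in the sulfenic acid, S6 is drawn as no stereocentre. Energies, geometries and harmonic frequencies alike come from B3LYP-D3(BJ)/def2-SVP, gas phase; the class is one in which one molecule becomes two; each reaction energy is the difference between the separate, relaxed molecules of the two sides: what the product side has, less what the reactant side has. For this step the calculation gives a reaction energy of 20.4 kcal/mol in electronic energy and of 17.6 kcal/mol with zero-point energy: its correction is -2.8 kcal/mol. The correction is a change in zero-point energy, the energy that every vibration keeps even at absolute zero: where one molecule splits, some of its vibrations turn into translation and rotation of the two parts, which takes from the product side's zero-point energy. Over all 8,144 computed steps in which one molecule becomes two, whatever their class, none larger than 24 non-hydrogen atoms, the median correction is -3.8 kcal/mol, four in five from -5.0 kcal/mol to -2.4 kcal/mol; a step of an unknown class can go by this: take 3.8 kcal/mol off its electronic reaction energy, give or take 1.4 kcal/mol. Among 83 counted steps of this class the median correction is -2.5 kcal/mol; -2.8 kcal/mol to -2.0 kcal/mol holds four in five; the step told here stands at the lower end of that range. The class's rule gives a further step's reaction energy with zero-point energy as its electronic reaction energy less 2.5 kcal/mol, give or take 0.5 kcal/mol (how far that range reaches from its median); the margins told here describe the correction's spread, not the reaction energy's accuracy. This step by the coarser rule: 16.6 kcal/mol, against 17.6 kcal/mol from the calculation, a gap of 1.0 kcal/mol, inside that rule's margin of 1.4 kcal/mol. Worked with the class's median, 20.4 kcal/mol less 2.5 kcal/mol comes to 17.9 kcal/mol, 0.3 kcal/mol from the computed 17.6 kcal/mol, inside the class's margin of 0.5 kcal/mol; of the two the class's rule lands nearer.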